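You asked which bonds change when a pyrrolyl trifluoromethyl ketone meets a ruthenium hydride, and the step itself gives the answer: `C#CC[C@H]1C[C@H](n2cccc2[C:6](C(F)(F)F)=[O:1])C(=O)O1.[RuH:3]<-1<-2<-3<-4<-5<-6([N](CC[NH2:5]6)S(C)(=O)=O)<-[cH]6[cH]1[c]2([cH]5[cH]3[c]64C(C)C)C>>C#CC[C@H]1C[C@H](n2cccc2[C@@H:6](C(F)(F)F)[OH:1])C(=O)O1.[Ru:3]<-1<-2<-3<-4<-56([NH:5]CC[N]6S(C)(=O)=O)<-[cH]6[cH]1[c]5(C(C)C)[cH]2[cH]4[c]36C`. As the drawing has it, C6-H3 and O1-H5 form while Ru3-H3 and N5-H5 break. What happens here is a transfer of two hydrogens, one from ruthenium and one from nitrogen, to a carbonyl group. Start with the metal. The ligands on Ru3 at the start include cymene and a mesylated ethylenediamine. Both energies and geometries were obtained with the neural network potential OrbMol v2. Beside those ligands, Ru3 holds the hydride H3, and N5 is the amine nitrogen of the diamine, with H5 as one of its two hydrogens. The other nitrogen carries the sulfonyl group. On the partner, C6 is the carbonyl carbon, bonded to O1 and flanked by a trifluoromethyl group and the pyrrole ring. The pyrrole nitrogen carries a lactone ring with a propargyl group.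

The drawing leaves some questions open. Do the partners stay together at both ends? At the start and at the end the two molecules form a single complex. Is there a stop between those ends? The path runs through to the alcohol, and it is less sure that no ion pair, with the hydride alone moved, lies on the way behind a saddle point of its own. Which hydrogen is travelling at the transition state? At this saddle point the hydride is the atom that moves, and the proton stays on nitrogen.

How far along are the atoms at this point? On the hydride's side, Ru3-H3 is 1.73 Å at the top, and C6-H3 comes to 1.53 Å at the top. On the proton's side, N5-H5 is 1.02 Å at the top, and at the top O1-H5 measures 1.87 Å. What of the carbonyl group and the metal's hold on the amine? O1-C6 is 1.25 Å at the top, and Ru3-N5 comes to 2.14 Å at the top. Each hydrogen travels between its two partners along an angle. The angle Ru3-H3-C6 is 152° at the top, and the angle N5-H5-O1 measures 151° at the top. What about the outset and the finish? No bond lengths are given for the start and the end, as too few were checked.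

That leaves the energies. OrbMol v2 approximates ωB97M-V/def2-TZVPD, and a small network taught at this level on similar steps corrected its electronic energies. Take one convention along with that. Energies are gas-phase electronic energy, measured from the first minimum. The step faces an activation barrier of 6.1 kcal/mol. The barrier counts from one arrangement and conformer of the partners, and a lower one is not ruled out. The step ends 6.5 kcal/mol below its start. The alcohol complex then faces a return barrier of 12.6 kcal/mol. Zero-point energy is not part of the electronic energies, while a hydrogen moves in this step.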